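How far along its path does the saddle point of this step lie, and where does that stand among steps of its kind?

Start at the reactant end of the path, where no bond has begun to change and both molecules are as drawn on the left of this reaction: `C1C[N+:3]([O-:5])=[CH:7]C1.C[C:8](C(F)(F)F)=[O:4]>>C[C@@:8]1(C(F)(F)F)[O:5][N:3]2CCC[C@@H:7]2[O:4]1`.

As drawn, from left to right, this step is a 1,3-dipolar cycloaddition of a nitrone to a carbonyl group.

Look at the nitrone, `C1C[N+:3]([O-:5])=[CH:7]C1`, atom by atom. Its ring has five atoms: N3, C7 and three methylene carbons. N3 carries a positive formal charge, and O5, bonded to N3 and to nothing else, carries a negative formal charge. A double bond joins N3 and C7. C7 bears one hydrogen and is bonded to a ring methylene group, and the remaining ring bond at N3 also goes to a methylene group.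

Now the ketone, `C[C:8](C(F)(F)F)=[O:4]`. Its carbonyl carbon, C8, is double-bonded to O4. The two other groups on C8 are a methyl group and a trifluoromethyl group. At the two reacting carbons the drawing therefore shows a clear contrast: C7 has a hydrogen and a ring neighbour, whereas C8 has the methyl and trifluoromethyl groups.

Read across to the product, `C[C@@:8]1(C(F)(F)F)[O:5][N:3]2CCC[C@@H:7]2[O:4]1`. Two bonds form, C7-O4 and O5-C8, and each one links an atom of the nitrone to an atom of the ketone. C7-N3 drops to a single bond, and O4-C8 drops to a single bond. No bond breaks in this step, and the formal charges on N3 and O5 are gone from the drawn product.

Walk around the new ring, which has five atoms: C8, O5, N3, C7 and O4. It shares N3 and C7 with the old ring, so the product consists of two fused five-membered rings. In the product, O5 is a ring atom bonded to N3 and C8, and O4 is a ring atom bonded to C7 and C8. C7 now bears O4, N3, its hydrogen and the ring methylene group. C8 now bears O4 and O5 beside its methyl and trifluoromethyl groups. The drawn product has a defined configuration at both C7 and C8. The transition state of this step has the exo shape.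

Energies are electronic, at B3LYP-D3(BJ)/def2-SVP in the gas phase, counted from the complex of the two partners; how far a bond has come means the share made of its change in Wiberg bond order between the path's two ends. The step has a barrier of 9.8 kcal/mol and a reaction energy of -7.1 kcal/mol. The saddle point in numbers: C7-O4 1.99 Å (bond order 0.35) and O5-C8 1.74 Å (bond order 0.56).

At the saddle point the two forming bonds have come 47% of their way on the mean; its class, 31 steps computed alike, has a median of 47%, with eight of ten from 44% to 49%: this step lies inside that span. Halved at the median of their reaction energies, -6.6 kcal/mol, these steps show a median of 46% at the saddle points of the more downhill half and of 47% in the other half: within a point of each other: in this class the two halves do not part; this step is of the more downhill half. Beside two other classes computed alike, from the most downhill on, each with its median reaction energy and the median of how far the bonds have come at its saddle points: 94 steps of the kind a 1,3-dipolar cycloaddition of a nitrile ylide to an alkyne: -88.7 kcal/mol, 18%; 176 steps of the kind a 6 pi electrocyclic ring closure: -22.7 kcal/mol, 40%; this step's own class, 31 steps: -6.6 kcal/mol, 47%. Within 3 points of the median of this step's class: there lie eight of ten or more of its steps, and so much a next step of the class has to allow for.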